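What can be read off the structures as drawn? The diene `[CH2:1]=[CH:7]/[CH:3]=[CH:2]/C1CC1` carries a cyclopropyl group on C2, one end of the diene, and the diene `[CH2:1]=[CH:7][CH:3]=[CH2:2]` has a hydrogen in that place. The partner in both reactions is the nitroso compound `C[N:6]=[O:4]`. Two bonds form, C1-N6 and C2-O4, and the products `C[N:6]1[CH2:1][CH:7]=[CH:3][C@@H:2](C2CC2)[O:4]1` and `C[N:6]1[CH2:1][CH:7]=[CH:3][CH2:2][O:4]1` each hold a ring of six atoms. In the same step C7-C3 rises to a double bond, while C1-C7, C3-C2 and N6-O4 drop to single bonds. The changed group therefore stands directly on an atom that gains a bond, and nothing else differs between the two reactions.

What might that group do? The forecaster reasoned that the diene would donate from its highest occupied orbital into the empty orbital of the nitroso group. It expected the cyclopropyl ring to act as a mild donor toward the adjacent double bond. That donation should raise the occupied orbital and, the forecaster thought, put extra density on C2, though this last point is probably mistaken, since a donor on C2 pushes density toward C3 and C1 instead. The forecaster judged that the cyclopropyl member would have the lower barrier, and it guessed a size for the gap.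

Now the energies. Barriers are counted from the separated molecules; unless something else is named they are given in electronic energy, in the gas phase, at ωB97M-V/def2-TZVP//B3LYP-D3(BJ)/def2-SVP. The members are compared by their exo transition states, and the endo ones are left out. The blind forecast that the cyclopropyl member would have the lower barrier holds: the barrier in electronic energy above the separated molecules at ωB97M-V/def2-TZVP//B3LYP-D3(BJ)/def2-SVP in the gas phase for the hydrogen member, 21.9 kcal/mol, is higher than that for the cyclopropyl member, 19.9 kcal/mol. On the size of the gap, the blind forecast of 1.5 kcal/mol for the gap by which the cyclopropyl member would lie below the other, both barriers taken in electronic energy above the separated molecules at ωB97M-V/def2-TZVP//B3LYP-D3(BJ)/def2-SVP in the gas phase, came out 0.5 kcal/mol too small, which counts as a hit. Going from one member to the other, the barrier in electronic energy above the separated molecules at ωB97M-V/def2-TZVP//B3LYP-D3(BJ)/def2-SVP in the gas phase of the cyclopropyl member lies 2.0 kcal/mol below that of the hydrogen member.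

One number for each member leaves open what happens at the two transition states, and that has to be examined next. By bond order is meant the Wiberg bond order in the IAO basis, by charge the IAO charge, at B3LYP-D3(BJ)/def2-SVP. The group stands on C2. The bond to ask about is C2-O4, with C1-N6 at the other end of the diene as its counterpart. How do these two bonds stand in each member? C1-N6 is further along than C2-O4 at the transition state of the cyclopropyl member, and at the transition state of the hydrogen member, C1-N6 is further along than C2-O4. Can the two members be told apart by these bonds and by the atoms at C1-N6? The two members are about the same in the share of its change in bond order that C1-N6 has made, the share of its change in bond order that C2-O4 has made, the charge on C1 and the charge on N6, all at the transition state.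

That leaves the two ends of C2-O4. The charge on C2 at the transition state of the cyclopropyl member, -0.06 e, is more positive than that at the transition state of the hydrogen member, -0.24 e. At the oxygen end, the charge on O4 at the transition state of the cyclopropyl member, -0.33 e, is more negative than that at the transition state of the hydrogen member, -0.30 e.

Where on the path do the saddle points stand? The transition state is early in both members. And where does the step end? The reaction energy in electronic energy between the separate, relaxed molecules of the two sides at ωB97M-V/def2-TZVP//B3LYP-D3(BJ)/def2-SVP in the gas phase for the hydrogen member, -35.2 kcal/mol, and that for the cyclopropyl member, -35.1 kcal/mol, are about the same.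

A sceptic will also ask what the energies from the geometry calculation itself say. The barrier in electronic energy above the separated molecules at B3LYP-D3(BJ)/def2-SVP in the gas phase for the hydrogen member, 11.6 kcal/mol, is higher than that for the cyclopropyl member, 9.5 kcal/mol.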